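`CN/[CH:2]=[NH+:8]\[CH2-:5].[CH4:3]`

Bonds to make and break, by label: C5-C3, C2-H3, C3-H3, in `CN/[CH:2]=[NH+:8]\[CH2-:5].[CH4:3]>>CN[CH2:2][NH:8][CH2:5][CH3:3]`. The class of this step gathers steps that start from two molecules, drawn from a public data set and recomputed at one level, in each of which, as here, a carbon-carbon bond forms, a carbon-hydrogen bond forms, a carbon-hydrogen bond breaks and a carbon-nitrogen double bond becomes a single bond. In the steps of one class the same bonds change and the same ones share an atom; the members have at most 10 non-hydrogen atoms.

One molecule, `[CH2-:5]/[NH+:8]=[CH:2]\NC`, is an open chain with formal charges on neighbouring atoms. C2 carries one hydrogen and a methylamino group, and its double bond goes to N8. N8 carries one hydrogen and the positive formal charge, and it is also bonded to C5. C5 is a methylene end with the negative formal charge. The other molecule, `[CH4:3]`, is methane: C3 with four hydrogens, one of them H3. C3-H3 breaks, and C2-H3 is the new bond that places H3 on C2. C5-C3 forms at the carbon that gave up H3. C2-N8 drops to a single bond. In the product, `[CH3:3][CH2:5][NH:8][CH2:2]NC`, C5 and C3 make up an ethyl group on N8, a neutral amine nitrogen with one hydrogen, and C2 is a methylene carbon between N8 and the methylamino nitrogen, with the former H3 as its second hydrogen.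

Measured from the separated molecules, the two barriers share one level, B3LYP-D3(BJ)/def2-SVP in the gas phase, which also gave geometries and harmonic frequencies; in this class two molecules meet at the saddle point. The energy that vibrations keep at absolute zero, the zero-point energy, differs between starting point and saddle point: that difference is added to the electronic barrier. For this step the calculation gives 34.3 kcal/mol in electronic energy and 34.4 kcal/mol with zero-point energy: its correction is +0.1 kcal/mol. -0.9 kcal/mol is the median correction over 64 of the class's steps, and -1.6 kcal/mol to -0.2 kcal/mol holds four in five of them; the step told here lies over that range. For a further step of the class: its electronic barrier less 0.9 kcal/mol, margin 0.7 kcal/mol: enough in at least four of five counted steps. Tried on this step: 34.3 kcal/mol with 0.9 kcal/mol taken off comes to 33.4 kcal/mol; the calculation gives 34.4 kcal/mol: 1.0 kcal/mol off, outside the margin.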